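`[CH:6]#[N+:8][CH2-:9].O=C(C(F)(F)F)[C:4]1=[CH:3]CCC1`

Notes to self on this step. One molecule is a cyclopentene with a trifluoroacetyl group on one alkene carbon. That carbon is C4, and its partner in the double bond, C3, bears one hydrogen. The other molecule is a three-atom chain: C6 with one hydrogen, N8 in the middle with a formal plus charge, and C9, a methylene end with a formal minus charge.

The step as drawn: `[CH:6]#[N+:8][CH2-:9].O=C(C(F)(F)F)[C:4]1=[CH:3]CCC1>>O=C(C(F)(F)F)[C@@:4]12CCC[C@@H:3]1[CH2:9][N:8]=[CH:6]2`.

As drawn, from left to right, this step is a 1,3-dipolar cycloaddition of a nitrile ylide to an alkene.

C6-C4 and C9-C3 are the two bonds that form, C4-C3 drops to a single bond, and C6-N8 drops from a triple to a double bond.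

The forecaster reasoned that the trifluoroacetyl group would make the alkene a good acceptor for an electron-rich dipole. It expected charge transfer to stabilise the transition state and thought the addition should be facile. It judged that C4 turning quaternary and the ring alkene pyramidalising would add some cost. The forecaster reasoned that two strong sigma bonds would replace two pi bonds. It expected the quenched charge separation of the ylide to release a great deal of energy.

Now the energies. Unless something else is named, barriers are counted from the separated molecules and given in electronic energy, in the gas phase, at ωB97M-V/def2-TZVP//B3LYP-D3(BJ)/def2-SVP.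

The saddle point comes out with a barrier that comes to 1.4 kcal/mol in electronic energy above the separated molecules at ωB97M-V/def2-TZVP//B3LYP-D3(BJ)/def2-SVP in the gas phase. The blind forecast of 6.0 kcal/mol for the barrier in electronic energy above the separated molecules at ωB97M-V/def2-TZVP//B3LYP-D3(BJ)/def2-SVP in the gas phase proved 4.6 kcal/mol too high. A second starting point yields a barrier that comes to 6.6 kcal/mol in electronic energy above the complex of the two partners at ωB97M-V/def2-TZVP//B3LYP-D3(BJ)/def2-SVP in the gas phase.

Next, the kinds of energy, one at a time. With zero-point energy included, the step shows a barrier that comes to 3.0 kcal/mol in electronic energy with zero-point energy above the separated molecules at ωB97M-V/def2-TZVP//B3LYP-D3(BJ)/def2-SVP in the gas phase. Enthalpy comes next, with a barrier that comes to 2.2 kcal/mol in enthalpy above the separated molecules at ωB97M-V/def2-TZVP//B3LYP-D3(BJ)/def2-SVP in the gas phase. Harmonic free energy brings a barrier that comes to 15.7 kcal/mol in free energy (harmonic, 1 atm) above the separated molecules at ωB97M-V/def2-TZVP//B3LYP-D3(BJ)/def2-SVP in the gas phase.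

Grimme's treatment of low modes gives each vibration an entropy between that of a harmonic oscillator and that of a free rotor, closer to the rotor the softer the vibration, while zero-point energy and enthalpy stay harmonic. Applied here, it leaves the step with a barrier that comes to 15.8 kcal/mol in free energy (low modes after Grimme, 1 atm) above the separated molecules at ωB97M-V/def2-TZVP//B3LYP-D3(BJ)/def2-SVP in the gas phase.

The standard state comes last. The harmonic treatment then has a barrier that comes to 13.8 kcal/mol in free energy (harmonic, 1 M) above the separated molecules at ωB97M-V/def2-TZVP//B3LYP-D3(BJ)/def2-SVP in the gas phase. The Grimme treatment ends on a barrier that comes to 13.9 kcal/mol in free energy (low modes after Grimme, 1 M) above the separated molecules at ωB97M-V/def2-TZVP//B3LYP-D3(BJ)/def2-SVP in the gas phase.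

Where the step leads is the remaining question. The path ends with a reaction energy of -59.2 kcal/mol in electronic energy between the minima at the two ends of the path at B3LYP-D3(BJ)/def2-SVP in the gas phase. It also carries a reaction energy of -67.3 kcal/mol in electronic energy between the minima at the two ends of the path at ωB97M-V/def2-TZVP//B3LYP-D3(BJ)/def2-SVP in the gas phase. The step has a reaction energy of -72.5 kcal/mol in electronic energy between the separate, relaxed molecules of the two sides at ωB97M-V/def2-TZVP//B3LYP-D3(BJ)/def2-SVP in the gas phase. The blind forecast of -62.0 kcal/mol for the reaction energy in electronic energy between the separate, relaxed molecules of the two sides at ωB97M-V/def2-TZVP//B3LYP-D3(BJ)/def2-SVP in the gas phase proved 10.5 kcal/mol too high.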